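`O=C[C:2]([O:4][CH2:1][C:5]#[CH:6])=[CH2:9]`

The drawing of the reactant already shows what surrounds the reacting atoms. C2 bears a formyl group, the ether oxygen O4 and a double bond to the methylene end C9. O4 links C2 to the methylene carbon C1, and C1 carries the alkyne C5-C6, whose end C6 bears one hydrogen. The reaction as drawn is `O=C[C:2]([O:4][CH2:1][C:5]#[CH:6])=[CH2:9]>>O=C[C:2](=[O:4])[CH2:9][CH:6]=[C:5]=[CH2:1]`. On the right, C9-C6 forms and O4-C1 breaks. C2-O4 rises to a double bond, C9-C2 drops to a single bond, C5-C6 drops from a triple to a double bond, and C1-C5 rises to a double bond. At the transition state the reacting atoms C9, C2, O4, C1, C5 and C6 form a ring of six atoms.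

The step drawn here, read from left to right, is a propargyl Claisen-type [3,3]-sigmatropic rearrangement to an allene.

The forecaster reasoned that the formyl group on C2 would act in two ways. Its conjugation with the enol ether double bond should be partly given up at the transition state. The same group should also polarize the breaking and forming bonds in the sense that lowers the barrier. The forecaster expected these effects to roughly cancel, with a slight net lowering against the unsubstituted propargyl vinyl ether. The forecaster thought the linear alkyne would have to bend in the cyclic transition state. That bending should make the step a little more demanding than the allyl case. For the reaction energy, the forecaster reasoned that exchanging a carbon-oxygen single bond and a carbon-carbon double bond for a carbon-oxygen double bond and a carbon-carbon single bond would be strongly favourable. The allene in the product should give back part of that gain. The new pair of adjacent carbonyl groups should add limited extra stabilization. The forecaster concluded that the step would be clearly exothermic but tempered.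

How high the climb is and where the path ends are questions for the calculation. What follows is electronic energy at ωB97M-V/def2-TZVP on geometries from B3LYP-D3(BJ)/def2-SVP in the gas phase wherever nothing else is named, with each barrier counted from the reactant at its lowest located minimum.

With the saddle point and the minima on both sides kept as optimised at B3LYP-D3(BJ)/def2-SVP, the barrier in electronic energy above the reactant at its lowest located minimum in the gas phase comes to 25.8 kcal/mol at B3LYP-D3(BJ)/def2-SVP, 23.4 kcal/mol at B3LYP-D3(BJ)/6-31G(d), 30.9 kcal/mol at M06-2X/6-311+G(d,p) and 30.8 kcal/mol at ωB97M-V/def2-TZVP. Concerning the height of this saddle point, the blind forecast of 27.0 kcal/mol for the barrier in electronic energy above the reactant at its lowest located minimum at ωB97M-V/def2-TZVP//B3LYP-D3(BJ)/def2-SVP in the gas phase was 3.8 kcal/mol too low.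

With the functional kept, going from B3LYP-D3(BJ)/def2-SVP to B3LYP-D3(BJ)/6-31G(d)//B3LYP-D3(BJ)/def2-SVP, in electronic energy in the gas phase, lowers the barrier, counted from the reactant at its lowest located minimum, by 2.4 kcal/mol. Turning to a different functional and basis set, going from B3LYP-D3(BJ)/def2-SVP to M06-2X/6-311+G(d,p)//B3LYP-D3(BJ)/def2-SVP, in electronic energy in the gas phase, raises the barrier, counted from the reactant at its lowest located minimum, by 5.1 kcal/mol.

Solvent enters last. With the first solvent, going from the gas phase to a conductor-like polarizable continuum model of acetonitrile at B3LYP-D3(BJ)/def2-SVP, in electronic energy, moves the barrier, counted from the reactant at its lowest located minimum, by 0.1 kcal/mol, which counts as about the same. In the same solvent, going from the gas phase to the SMD (solvation model based on density) continuum model of acetonitrile at B3LYP-D3(BJ)/def2-SVP, in electronic energy, lowers the barrier, counted from the reactant at its lowest located minimum, by 1.2 kcal/mol. Moving to the other solvent, going from the gas phase to a conductor-like polarizable continuum model of toluene at B3LYP-D3(BJ)/def2-SVP, in electronic energy, moves the barrier, counted from the reactant at its lowest located minimum, by 0.0 kcal/mol, which counts as about the same. In that solvent too, going from the gas phase to the SMD (solvation model based on density) continuum model of toluene at B3LYP-D3(BJ)/def2-SVP, in electronic energy, lowers the barrier, counted from the reactant at its lowest located minimum, by 1.3 kcal/mol.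

The remaining question is where the step leads. The step has a reaction energy in electronic energy between the minima at the two ends of the path at B3LYP-D3(BJ)/def2-SVP in the gas phase that comes to -21.3 kcal/mol. It has a reaction energy in electronic energy between the minima at the two ends of the path at ωB97M-V/def2-TZVP//B3LYP-D3(BJ)/def2-SVP in the gas phase that comes to -20.3 kcal/mol. It also has a reaction energy in electronic energy between the separate, relaxed molecules of the two sides at ωB97M-V/def2-TZVP//B3LYP-D3(BJ)/def2-SVP in the gas phase that comes to -20.7 kcal/mol. The blind forecast of -13.0 kcal/mol for the reaction energy in electronic energy between the separate, relaxed molecules of the two sides at ωB97M-V/def2-TZVP//B3LYP-D3(BJ)/def2-SVP in the gas phase was 7.7 kcal/mol too high.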